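`Cl[B:2](Cl)[CH2:9]/[CH:4]=[CH:1]/C1CCCC1>>Cl[B:2](Cl)[C@H:1](C1CCCC1)[CH:4]=[CH2:9]`

`C[Si](C)(C)/[CH:1]=[CH:4]/[CH2:9][B:2](Cl)Cl>>C[Si](C)(C)[C@H:1]([CH:4]=[CH2:9])[B:2](Cl)Cl`

One class holds both reactions shown: taken from left to right as drawn, either one is a 1,3-borotropic shift of an allylboron compound.

The single change between the two structures is the group on C1: a cyclopentyl ring in the cyclopentyl member, a trimethylsilyl group in the trimethylsilyl member. On the left-hand side of each reaction stands an allylboron compound. Its carbon chain runs C9, C4, C1; B2, bearing two chlorines, is bonded to the end carbon C9, and a double bond joins C4 and C1. On the right-hand side stands an isomer of that compound, in which B2 is bonded to C1 and C9 is the methylene end of a vinyl group on C1. The new bond is B2-C1, and B2-C9 is lost. C9-C4 rises to a double bond, and C4-C1 drops to a single bond. In both members the changed group is attached directly to C1, an atom whose bonds change. On the left-hand side, C1 lies two bonds from C9 and three from B2. On the right-hand side, the changed group and B2 share C1 as their point of attachment.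

Right-hand side less left-hand side, taken between the reactant and the product, each at its lowest located minimum: that is either member's reaction energy; the structures of reactants and products were optimised once, at B3LYP-D3(BJ)/def2-SVP, and their harmonic frequencies come from that level too; which member has the lower, that is the more negative, reaction energy is said only for differences above 1.0 kcal/mol; neither the level nor the medium changes: each number is a reaction energy at B3LYP-D3(BJ)/def2-SVP in the gas phase; zero-point correction means adding, for each molecule, the energy that its harmonic vibrations keep at absolute zero.

The reaction energies in electronic energy are 2.0 kcal/mol (the cyclopentyl member) and -5.6 kcal/mol (the trimethylsilyl member); the two differ by 7.6 kcal/mol, with the trimethylsilyl member the lower.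

Taken in the zero-point-corrected energy, the reaction energy is 1.9 kcal/mol in the cyclopentyl member's case and -5.4 kcal/mol in the trimethylsilyl member's; the two differ by 7.3 kcal/mol, with the trimethylsilyl member the lower.

Subtracting the cyclopentyl member's reaction energy from the trimethylsilyl member's gives the energy of a formal exchange: the trimethylsilyl member's reaction forwards, the cyclopentyl member's backwards.

The cyclopentyl member's reaction energy shifts by -0.1 kcal/mol between electronic energy and the zero-point-corrected energy; the trimethylsilyl member's shifts by +0.2 kcal/mol: the difference goes from -7.6 kcal/mol to -7.3 kcal/mol, a change of 0.3 kcal/mol.

For 88 pairs from 89 reactions of the class, one reaction energy shifts by 0.2 kcal/mol and a pair's difference by 0.4 kcal/mol (median sizes); in eight pairs out of ten the difference changes by 0.6 kcal/mol at most; a lower member is named in electronic energy in 69 pairs; in the zero-point-corrected energy that member stays lower in 69, gives way in none, and the call is too close in none; this pair was itself counted.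

If the pair is a new one of this class, the difference in the zero-point-corrected energy can be put equal to the one in electronic energy, a rule that is off by 0.6 kcal/mol or less eight times out of ten; in 69 of the 69 ranked pairs the lower member stays the same; for a single reaction energy the median shift, 0.2 kcal/mol, is not above the 0.4 kcal/mol by which a difference changes; the accuracy of the harmonic treatment is not what these counts test.

This pair: a change of 0.3 kcal/mol in the difference, within the 0.6 kcal/mol that covers eight pairs in ten; and the trimethylsilyl member keeps the lower reaction energy from electronic energy to the zero-point-corrected energy.

How often such an estimate holds was counted on some computed cases of the class; for further cases it may hold less often.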